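Question: how does the formyl group of `O=COC1CN1` pass from oxygen to nitrogen while the three-membered ring opens to give `O=CCNC=O`, and how high is the climb?

The answer starts from the structures as drawn. In the labelled reactant `O=[CH:8][O:7][CH:5]1C[NH:6]1`, C5 is a ring carbon of a three-membered ring that also holds a methylene carbon and the nitrogen N6, which bears one hydrogen. C5 carries the oxygen O7 outside the ring, and O7 is bound to the formyl carbon C8, which has its own carbonyl oxygen and one hydrogen. In the labelled product `O=[CH:8][NH:6]C[CH:5]=[O:7]`, C8 sits on N6, and C5 is the carbon of an aldehyde whose oxygen is O7. Four bonds must therefore change as drawn. N6-C8 forms. C8-O7 breaks. C5-N6 breaks, which opens the ring. C5-O7 rises to a double bond. The reacting atoms N6, C5, O7 and C8 make up a ring of four atoms at the transition state.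

What would one expect from these structures alone? The forecaster reasoned that the lone pair on N6 would attack C8 and close the four-membered array beside the small ring. It thought that C8 would take on a tetrahedral-like arrangement and that C8-O7 would give way only afterwards. The forecaster expected N6-C8 to change before C8-O7. The forecaster pictured a path in two stages, with the addition of N6 to C8 expected as one stage and the departure of O7 along with the rupture of C5-N6 expected as the other. The forecaster held that there would be a single transition state roughly midway along the path. The forecaster argued that the cramped geometry and the lack of any solvent or proton relay should keep the barrier high.

Now the path itself, followed from the reactant end. Two conventions come in here: energies are given in electronic energy at B3LYP-D3(BJ)/def2-SVP in the gas phase, unless something else is named, and a barrier is counted from the minimum at the reactant end of the path. Further, bond orders are Wiberg bond orders in the IAO basis.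

The place to look is the top of the climb, where the four reacting atoms are all engaged. There the calculation gives the following state of the molecule: 47% into the stretch of the path in which the bonds change, the electronic energy at B3LYP-D3(BJ)/def2-SVP in the gas phase stands at 37.7 kcal/mol above the minimum at the reactant end of the path; N6-C8 is 1.67 Å long (bond order 0.65), C8-O7 is 1.83 Å long (0.43), C5-N6 is 1.54 Å long (0.78). This point is the transition state, and the calculation gives a barrier of 37.7 kcal/mol in electronic energy above the minimum at the reactant end of the path at B3LYP-D3(BJ)/def2-SVP in the gas phase. With the energy taken again on the same geometry, the calculation gives a barrier of 37.5 kcal/mol in electronic energy above the minimum at the reactant end of the path at ωB97M-V/def2-TZVP//B3LYP-D3(BJ)/def2-SVP in the gas phase. On the height, the blind forecast of 38.0 kcal/mol for the barrier in electronic energy above the minimum at the reactant end of the path at B3LYP-D3(BJ)/def2-SVP in the gas phase came out 0.3 kcal/mol too high, which counts as a hit. On the location of the top, the blind forecast that the transition state would be central holds: judged by how far the bond changes have come, the transition state is central.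

Do the formyl carbon's two bonds change one after the other? On the sequence, the forecast that N6-C8 would change before C8-O7 along the path does not hold: along the path C8-O7 and N6-C8 change together. The ring bond can be set beside them at the top: at the transition state, C5-N6 is less advanced than N6-C8, and C8-O7 is further along than C5-N6 at the transition state. On the number of stages, the blind forecast that the path would run in two stages does not hold: the path has a single stage.

What remains is the product end, where one looks at whether the formyl group has settled on nitrogen and whether the ring stands open. According to the calculation, 100% into the stretch of the path in which the bonds change, the electronic energy at B3LYP-D3(BJ)/def2-SVP in the gas phase stands at -9.3 kcal/mol above the minimum at the reactant end of the path; N6-C8 is 1.40 Å long (bond order 1.10), C8-O7 is 2.75 Å long (0.01), C5-N6 is 2.28 Å long (0.04).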